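Both reactions start from the same three-nitrogen chain, `C/[N:7]=[N+:8](\C)[N-:3]C(=O)C(F)(F)F`, in which N3 bears the trifluoroacetyl group and N7 and N8 each bear a methyl group. Its partner is a terminal alkyne: `C[C:5]#[CH:6]` in the methyl member and `CO[C:5]#[CH:6]` in the methoxy member. C6 carries a hydrogen in both, and C5 carries the group that varies. The methyl member as drawn is `C/[N:7]=[N+:8](\C)[N-:3]C(=O)C(F)(F)F.C[C:5]#[CH:6]>>C[N:7]1[N:8](C)[N:3](C(=O)C(F)(F)F)[C:5](C)=[CH:6]1`. Two bonds form, N7-C6 and N3-C5, and a five-membered ring closes. The single change, methyl against methoxy, sits directly on C5, an atom that gains a bond.

The forecaster reasoned that the oxygen of the methoxy group should polarize the triple bond strongly and leave C5 as the electrophilic end and C6 as the electron-rich end. A methyl group was thought to do this only weakly. The forecaster judged N3 to be the nucleophilic end of the dipole and N7 the electrophilic end. It reasoned that each nitrogen would then meet its matching carbon in the methoxy alkyne. The forecaster expected the methyl alkyne to offer no such polarization and to need more distortion at both ends. The forecaster expected the methoxy member to have the lower barrier and guessed the size of the gap.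

The level is ωB97M-V/def2-TZVP//B3LYP-D3(BJ)/def2-SVP in the gas phase and the energies are given in electronic energy, unless something else is named; a barrier is counted from the separated molecules. The blind forecast that the methoxy member would have the lower barrier holds: the barrier in electronic energy above the separated molecules at ωB97M-V/def2-TZVP//B3LYP-D3(BJ)/def2-SVP in the gas phase for the methyl member, 12.7 kcal/mol, is higher than that for the methoxy member, 11.6 kcal/mol. As to the size of the gap, the blind forecast of 3.5 kcal/mol for the gap by which the methoxy member would lie below the other, both barriers taken in electronic energy above the separated molecules at ωB97M-V/def2-TZVP//B3LYP-D3(BJ)/def2-SVP in the gas phase, came out 2.4 kcal/mol too large. Going from the methyl group to the methoxy group on C5, the barrier in electronic energy above the separated molecules at ωB97M-V/def2-TZVP//B3LYP-D3(BJ)/def2-SVP in the gas phase of the methoxy member lies 1.1 kcal/mol below that of the methyl member.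

The transition states come next, and the bond orders are of Wiberg's kind, in the IAO basis and the charges are IAO charges, at B3LYP-D3(BJ)/def2-SVP. The new bond at the carbon that bears the varied group is N3-C5, the first to look at: N3-C5 at the transition state of the methyl member, 2.28 Å, is shorter than that bond at the transition state of the methoxy member, 2.43 Å. At the other end of the ring, the two members are about the same in the N7-C6 distance and the charge on N7, all at the transition state. Within each member, N7-C6 at the transition state of the methyl member, 2.05 Å, is shorter than N3-C5, 2.28 Å, and N3-C5 at the transition state of the methoxy member, 2.43 Å, is longer than N7-C6, 2.04 Å. For the position of the saddle point along the path, the transition state is early in both members.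

Next come the charges on the atoms of the two new bonds. At C5, the charge on C5 at the transition state of the methoxy member, 0.17 e, is more positive than that at the transition state of the methyl member, 0.02 e. At C6, the charge on C6 at the transition state of the methyl member, -0.22 e, is more positive than that at the transition state of the methoxy member, -0.29 e. At N3, the charge on N3 at the transition state of the methyl member, -0.27 e, is more positive than that at the transition state of the methoxy member, -0.31 e.

Each member ends in its five-membered ring, `CC1=CN(C)N(C)N1C(=O)C(F)(F)F` and `COC1=CN(C)N(C)N1C(=O)C(F)(F)F`. For this end of the step, the reaction energy in electronic energy between the separate, relaxed molecules of the two sides at ωB97M-V/def2-TZVP//B3LYP-D3(BJ)/def2-SVP in the gas phase for the methyl member, -61.5 kcal/mol, is higher than that for the methoxy member, -66.9 kcal/mol.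

Which way does the barrier go with the N3-C5 distance at the transition state?

In this pair the lower barrier in electronic energy above the separated molecules at ωB97M-V/def2-TZVP//B3LYP-D3(BJ)/def2-SVP in the gas phase goes with the longer N3-C5 distance at the transition state.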